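What the forecaster could see was the two sides of the step, `c1cc(ccc1-c1c[cH:5][cH:9][c:1](NC(=O)c2ccccc2)c1)CO.[CH3:8]>>C(c1ccc(C2C=[CH:5][C@H:9]([C:1](NC(c3ccccc3)=O)C=2)[CH3:8])cc1)O`, along with the bonds that change, the level and the medium; what it could not see was any number of the calculation. The drawing shows an addition of a small carbon radical to a carbon of a six-membered aromatic ring. In the drawing, C8 is the carbon of the methyl radical and C9 is a ring carbon bearing hydrogen. The bond C9-C8 forms, and C1-C9 and C9-C5 drop to single bonds.

From these structures the forecaster reasoned that C9 would become tetrahedral and that the unpaired electron would spread over the carbons ortho and para to it. It expected that spread to reach C1, C5 and the ring carbon bearing the aryl group. The forecaster thought the amide nitrogen on C1 could stabilise the adjacent spin, though the carbonyl group would tie up part of its donation. It reasoned that the aryl group could delocalise the spin into its own ring. Both substituents should therefore lend the transition state some of this stabilisation. The forecaster assumed a nearly neutral methyl radical and an early transition state, so only part of the product's stabilisation should appear at the barrier. The forecaster judged that the two substituents would lower the electronic barrier of methyl addition to unsubstituted benzene. It reasoned that joining two separated species into one at standard pressure would cost translational and rotational entropy, and that this cost would add to the free energy barrier. The forecaster reasoned that a clearly exothermic step would have an early transition state with a long forming bond. It expected the stabilised ring to make C9-C8 slightly longer than in methyl attack on benzene.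

The question of height comes next. The measure is gas-phase free energy (Grimme's treatment of low modes, at 298 K and 1 atm), from the isolated molecules. The energies and coordinates come from the neural network potential OrbMol v2. For this step the calculation arrives at a barrier that comes to 17.8 kcal/mol. The blind forecast of 16.0 kcal/mol for the barrier came out 1.8 kcal/mol too low. Between the two sides of the step stands a -6.4 kcal/mol reaction energy between the separate, relaxed molecules of both sides. The barrier rests on a single starting conformer.

Geometry remains. The ring bonds beside C9 have C1-C9 at 1.39 Å at the reactant end and a C9-C5 distance of 1.38 Å at the path's start. The same pair shows C1-C9 measuring 1.42 Å in the transition state and a C9-C5 distance of 1.41 Å at the saddle point. That pair then has C1-C9 at 1.50 Å at the product end and a C9-C5 distance of 1.50 Å in the path's last minimum. The new bond itself comes to a C9-C8 distance of 1.54 Å at the product end. Set beside that stands a C9-C8 distance of 2.21 Å at the transition state. The forecast of 2.31 Å for C9-C8 was 0.10 Å too long. The potential approximates ωB97M-V/def2-TZVPD. The energy of the separated reactants was raised by four tenths of a kcal/mol, a correction fitted to DFT on similar steps.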